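At the reactant end of the path, before any bond has started to change, the whole step can be read from its drawn structures: `C[C:3]#[N+:6][CH-:7][C:4](C(F)F)=[CH2:5]>>C[C:3]1=[N:6][CH:7]=[C:4](C(F)F)[CH2:5]1`. As drawn, from left to right, this step is a 1,5-electrocyclisation of a C-vinyl nitrile ylide. The reactant `C[C:3]#[N+:6][CH-:7][C:4](C(F)F)=[CH2:5]` is an open chain of five reacting atoms, running C3, N6, C7, C4, C5, with its remaining groups attached to that chain. C3 carries a methyl group and is joined to N6 by a triple bond. N6 bears the formal positive charge and carries no other group. C7 bears the formal negative charge and carries one hydrogen. A single bond joins C7 to C4. C4 carries a difluoromethyl group, whose carbon holds two fluorine atoms and one hydrogen, and a double bond joins C4 to C5. C5 is a methylene end with two hydrogens. The two ends of the chain are thus C3 and C5, and they share no bond in the reactant.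

The product `C[C:3]1=[N:6][CH:7]=[C:4](C(F)F)[CH2:5]1` is a neutral five-membered ring that holds one nitrogen atom and four carbon atoms. Reading across the arrow, the chain closes on itself: C3-C5 forms, and it is the one new bond of the step. As drawn, no bond breaks; the other changes are shifts of bond order within the chain. C4-C5 drops to a single bond. C7-C4 rises to a double bond. C3-N6 is a triple bond in the reactant and a double bond in the product. C7-N6 is drawn as a single bond on both sides. The two formal charges on N6 and C7 are gone from the drawn product. Every group stays on its atom: the methyl group on C3, the hydrogen on C7, the difluoromethyl group on C4. C5 keeps its two hydrogens and now stands as the methylene link between C3 and C4, while N6 lies between C3 and C7 and carries no hydrogen.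

Energies are electronic, at B3LYP-D3(BJ)/def2-SVP in the gas phase, counted from the minimum at the reactant end of the path; how far a bond has come means the share made of its change in Wiberg bond order between the path's two ends. 13.4 kcal/mol up to the saddle point, -41.6 kcal/mol from end to end of the path. The saddle point in numbers: C3-C5 2.44 Å (bond order 0.33). The forming bond has come 25% of its way at the saddle point; the 66 steps of its class computed alike show a median of 25%, eight of ten between 24% and 25%: this step lies at the upper edge of that span, within a point of its end. Up to a reaction energy of -42.9 kcal/mol, their median, these steps make up the more downhill half, with saddle points at a median of 24%; the other half at 25%: within a point of each other: in this class the two halves do not part; this step is of the less downhill half. Its class beside two others computed alike, in the order of their median reaction energies; each gives that median and the median of how far the bonds have come at the saddle points: this step's class, 66 steps: -42.9 kcal/mol, 25%; a 1,3-dipolar cycloaddition of a nitrile sulfide to a carbonyl group, 56 steps: -23.5 kcal/mol, 32%; a loss of dihydrogen from a cyclohexa-1,4-diene to an arene, 83 steps: -2.6 kcal/mol, 48%. Within one point of the median of this step's class: there lie eight of ten or more of its steps, and so much a next step of the class has to allow for. On the same geometries the more reliable ωB97M-V/def2-TZVP gives this step a reaction energy of -50.4 kcal/mol. At ωB97M-V/def2-TZVP the median reaction energy for this step's class would be about -51 kcal/mol in place of -42.9 kcal/mol. At ωB97M-V/def2-TZVP the median reaction energy for the 1,3-dipolar cycloaddition of a nitrile sulfide to a carbonyl group would be about -36 kcal/mol in place of -23.5 kcal/mol.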